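From `C[C:3](N)([NH2:9])[NH:1]/[CH:6]=N/N>>[H]/[N:1]=[C:3](\C)N.N/N=[CH:6]/[NH2:9]`, N9-C6 forms, N1-C6 breaks and C3-N9 breaks, with C3-N1 changing its order as well. A carbon-nitrogen bond forms, two carbon-nitrogen bonds break and a carbon-nitrogen single bond becomes a double bond: this pattern the step shares with the other members of its class, steps that start from one molecule, all from a public data set, all recomputed alike. The sorting looks at the changing bonds and at which of them share an atom, at nothing beyond in the molecule; the members hold up to 10 non-hydrogen atoms.

The starting material is one open-chain molecule with no ring in it. C3 is a saturated carbon carrying four groups: a methyl group, an unlabelled amino group, the amino group of N9, and N1. N1 bears one hydrogen and links C3 to C6. C6 bears one hydrogen and a double bond to an unlabelled nitrogen, and that nitrogen carries an amino group of its own. C3 gives up N9 and C6 takes it on. At the saddle point the reacting atoms N1, C3, N9 and C6 form a ring of four atoms. The chain comes apart into two molecules. In the first, C3-N1 rises to a double bond, and C3 now bears the methyl group, the unlabelled amino group and N1. In the second, C6 bears N9 as a new amino group.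

Gas phase, electronic energies, barriers from the minimum at the reactant end of the path; the geometries come from B3LYP-D3(BJ)/def2-SVP. 67.3 kcal/mol at B3LYP/def2-SVP, 67.8 kcal/mol at B3LYP-D3(BJ)/def2-SVP: this step's barrier moves by +0.5 kcal/mol between the two. The class's own record, 162 steps computed alike: a median move of -0.7 kcal/mol, eight of ten from -1.6 kcal/mol to +0.2 kcal/mol: this step lies over the upper end of that span. The class moves by -0.7 kcal/mol in the median, by less than its allowance; on a single step the median may help or not; the barrier at B3LYP-D3(BJ)/def2-SVP of a next step computed alike is estimated by its barrier at B3LYP/def2-SVP with the class's median added, give or take 0.9 kcal/mol: eight of ten or more of the counted steps lay inside. With nothing added this step's barriers at B3LYP/def2-SVP and at B3LYP-D3(BJ)/def2-SVP lie 0.5 kcal/mol apart; adding the median gives 66.6 kcal/mol and leaves 1.2 kcal/mol: outside the allowance; for this one step adding the median widens the miss. The 162 steps counted include this step.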